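Both paths start from the same two molecules, `c1ccc([C:1]#[N+:8][S-:3])cc1` and `COB(OC)[CH:6]=[CH2:5]`. The one carries a phenyl ring on C1, and a chain runs from C1 through N8 to S3, with a formal plus on N8 and a formal minus on S3. The other has a boron atom with two methoxy groups on C6, and C6 is doubly bonded to the methylene end, C5. In both paths C1 and S3 each take up one carbon of that double bond. Each product holds a five-membered ring. C1-N8, triple as drawn in the reactant, stands double in both products, and C5-C6 drops to a single bond.

So where is the fork? It lies in which carbon goes to which end of the chain. The substituted carbon is C6, and the two paths are named for the atom it bonds to. The substituted carbon at carbon path is drawn as `c1ccc([C:1]#[N+:8][S-:3])cc1.COB(OC)[CH:6]=[CH2:5]>>COB(OC)[C@H:6]1[C:1](c2ccccc2)=[N:8][S:3][CH2:5]1`. Here C1-C6 forms and S3-C5 forms, and the product is `COB(OC)[C@@H]1CSN=C1c1ccccc1`, with the boron-bearing carbon bonded to the carbon that carries the phenyl ring. The substituted carbon at sulfur path is drawn as `c1ccc([C:1]#[N+:8][S-:3])cc1.COB(OC)[CH:6]=[CH2:5]>>COB(OC)[C@@H:6]1[S:3][N:8]=[C:1](c2ccccc2)[CH2:5]1`. Here C1-C5 forms and S3-C6 forms, and the product is `COB(OC)[C@H]1CC(c2ccccc2)=NS1`, with the boron-bearing carbon bonded to sulfur and the methylene group beside the phenyl-bearing carbon.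

Three questions are open, and bonds and charges enter into them. By bond order is meant the Wiberg bond order in the IAO basis, by charge the IAO charge, at B3LYP-D3(BJ)/def2-SVP. How far have the new bonds come at each transition state? What barrier does each path have? What sets the two transition states apart?

Begin with the distances between the atoms that are to be joined. The optimised saddle point of the one path has 2.31 Å for C1-C6 and 2.65 Å for S3-C5 at the transition state of the substituted carbon at carbon path. The other saddle point, with the partners of the two new bonds exchanged, has 2.26 Å for C1-C5 and 2.85 Å for S3-C6 at the transition state of the substituted carbon at sulfur path.

With both saddle points in hand, the next question is their energy. Unless something else is named, an energy here is an electronic energy at ωB97M-V/def2-TZVP on geometries from B3LYP-D3(BJ)/def2-SVP in the gas phase and a barrier is counted from the separated molecules. Set side by side in the calculation, the barrier in electronic energy above the separated molecules at ωB97M-V/def2-TZVP//B3LYP-D3(BJ)/def2-SVP in the gas phase on the substituted carbon at carbon path, 4.0 kcal/mol, and that on the substituted carbon at sulfur path, 3.3 kcal/mol, are about the same.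

Does that gap separate the two paths? The barrier in electronic energy above the separated molecules at ωB97M-V/def2-TZVP//B3LYP-D3(BJ)/def2-SVP in the gas phase of the substituted carbon at sulfur path and that of the substituted carbon at carbon path lie 0.7 kcal/mol apart, which counts as about the same. The substituted carbon at sulfur path and the substituted carbon at carbon path lie too close to name a winner.

What, then, do the two saddle points show beside each other? Take the charges, beginning on the side of `[S-:3][N+:8]#[C:1]c1ccccc1`, where the two paths are about the same in the charge on C1 and the charge on S3, all at the transition state. The carbons of the former double bond are where the two paths can be compared atom by atom. For these atoms the calculation has C6 with a charge of -0.31 e at the transition state of the substituted carbon at carbon path and C5 with a charge of -0.25 e. The rival path has C6 with a charge of -0.26 e at the transition state of the substituted carbon at sulfur path and C5 with a charge of -0.28 e.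

How do the two new bonds of the substituted carbon at carbon path stand against each other? At the transition state of the substituted carbon at carbon path, S3-C5 and C1-C6 are about equally far along.

And where on the way from the separated molecules to the ring does each saddle point lie? The transition state is early in both paths.

The two products are isomers, each with its ring closed. How do they stand against the starting molecules? The reaction energy in electronic energy between the separate, relaxed molecules of the two sides at ωB97M-V/def2-TZVP//B3LYP-D3(BJ)/def2-SVP in the gas phase on the substituted carbon at carbon path, -52.8 kcal/mol, and that on the substituted carbon at sulfur path, -52.5 kcal/mol, are about the same.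

One question remains: what do the two barriers look like at the level used for the geometries? In the calculation, the barrier in electronic energy above the separated molecules at B3LYP-D3(BJ)/def2-SVP in the gas phase on the substituted carbon at carbon path, -0.9 kcal/mol, and that on the substituted carbon at sulfur path, -1.3 kcal/mol, are about the same.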